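`C[c:2]1[n:8][n:5][n:7](-c2ccc(-c3ccc(F)cc3)cc2)[n:3]1`

The bonds that have to change are C2-N8, N7-N5, C2-N3 and N5-N8, all labelled in this reaction: `C[c:2]1[n:8][n:5][n:7](-c2ccc(-c3ccc(F)cc3)cc2)[n:3]1>>C[C:2]#[N+:3][N-:7]c1ccc(-c2ccc(F)cc2)cc1.[N:8]#[N:5]`. As drawn, from left to right, this step is a loss of dinitrogen from a 2,5-disubstituted tetrazole to a nitrile imine.

The reactant `C[c:2]1[n:8][n:5][n:7](-c2ccc(-c3ccc(F)cc3)cc2)[n:3]1` is built on a five-membered ring of one carbon and four nitrogens. Going round the ring from the carbon, the atoms run C2, N8, N5, N7, N3 and back to C2. C2 carries a methyl group. N7 carries an aryl group: a phenyl ring bonded to N7, with a second phenyl ring in its para position, and on that second ring a fluorine para to the link between the two rings. N3, N5 and N8 carry no substituent. As drawn, the reactant has no formal charges.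

Two ring bonds break, C2-N8 and N7-N5. They are the ring bonds on either side of N5-N8, and N3 stays bonded to both C2 and N7. Every pair of atoms bonded in the products is already bonded in the reactant, so no bond between new partners has to form. The ring is gone from the organic product, the open chain `C[C:2]#[N+:3][N-:7]c1ccc(-c2ccc(F)cc2)cc1`: C2 bears the methyl group and a triple bond to N3, and N7 bears the aryl group and a single bond to N3, with the formal positive charge on N3 and the formal negative charge on N7. N5 and N8 leave as `N#N`, joined by a triple bond.

On geometries from B3LYP-D3(BJ)/def2-SVP throughout: electronic energies in the gas phase, with barriers from the reactant at its lowest located minimum. This step's barrier is 39.0 kcal/mol at B3LYP-D3(BJ)/def2-SVP and 46.8 kcal/mol at ωB97M-V/def2-TZVP: it moves by +7.8 kcal/mol. In its class, 125 steps computed alike, the same change comes to +7.9 kcal/mol in the median and to between +6.8 kcal/mol and +9.0 kcal/mol in eight of ten: this step lies inside that span. A next step of this class computed alike: its barrier at B3LYP-D3(BJ)/def2-SVP plus the class's median, give or take 1.1 kcal/mol, is what to expect at ωB97M-V/def2-TZVP: it held in eight of ten or more of these steps. This step's own sum, 46.9 kcal/mol, misses its barrier at ωB97M-V/def2-TZVP by 0.1 kcal/mol: within the allowance.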